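Here is my first look at the structures: `[H]/[N:8]=[C:2](\C)N.C=[CH:7][N:5](C)C>>C=[CH:7][NH:8][C:2](C)(N)[N:5](C)C`. The forecaster thought of a four-center exchange. I name the players before anything else. Partner A is `[H]/[N:8]=[C:2](\C)N`, which bears C2 and N8, and partner B is `C=[CH:7][N:5](C)C`, which bears N5 and C7.

I read the drawing atom by atom. In partner A, C2 carries a methyl group and an amino group, and it is doubly bonded to N8. In partner B, N5 carries two methyl groups and is bonded to C7, and C7 is doubly bonded to a methylene end. In the product, C2 carries the methyl group, the amino group, N5 and N8. C7 keeps its double bond and is now bonded to N8. I write down the changes. Two bonds form: N5-C2 and C7-N8. One bond breaks: N5-C7. C2-N8 drops to a single bond. The reacting atoms N5, C2, N8 and C7 form a ring of four atoms at the transition state. That is all the drawing gives me, and I commit to it.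

Now the reasoning from structures alone. The forecaster reasoned that a ring of two nitrogens and two carbons would be a poor arrangement. The forecaster reasoned that the orbitals would align poorly for the exchange. The forecaster assumed that no polar driving force would help. From all that the forecaster inferred one figure for the barrier. It thought that N5 would be the better donor and C2 the better acceptor. It thought that both forming bonds would be partly made at the transition state. It expected N5-C2 to be a little shorter than C7-N8. The forecaster assumed that the two sides would lie close in energy and that the exchange would look symmetric. It concluded that the transition state should be central.

I leave the drawing and turn to the calculation. Start with the path as a whole. The path runs in one stage. Energies come next. I fix their convention here: energies are given in electronic energy at ωB97M-V/def2-TZVP//B3LYP-D3(BJ)/def2-SVP in the gas phase, unless something else is named, and a barrier is counted from the separated molecules. How high is the climb? In the calculation, keeping the structures of the saddle point and of the minima on both sides as B3LYP-D3(BJ)/def2-SVP gave them, the barrier in electronic energy above the separated molecules in the gas phase is 64.3 kcal/mol at B3LYP-D3(BJ)/def2-SVP, 64.8 kcal/mol at M06-2X/def2-TZVP and 64.2 kcal/mol at ωB97M-V/def2-TZVP. The blind forecast of 45.0 kcal/mol for the barrier in electronic energy above the separated molecules at ωB97M-V/def2-TZVP//B3LYP-D3(BJ)/def2-SVP in the gas phase came out 19.2 kcal/mol too low.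

Where does that height go? I split the transition state into its two partners. The electronic distortion energy of partner A at B3LYP-D3(BJ)/def2-SVP in the gas phase, 23.8 kcal/mol, is smaller than that of partner B, 38.7 kcal/mol. Next comes an electronic interaction energy of 1.8 kcal/mol between the two distorted partners at the transition state at B3LYP-D3(BJ)/def2-SVP in the gas phase. Now the frontier orbitals. The gap from the HOMO of partner A to the LUMO of partner B at B3LYP-D3(BJ)/def2-SVP, 7.4 eV, is larger than the gap from the HOMO of partner B to the LUMO of partner A at B3LYP-D3(BJ)/def2-SVP, 6.2 eV.

Now the ring itself, one bond at a time. I take N5-C2. The path ends with N5-C2 at 1.48 Å at the product end of the path. The optimised structure has N5-C2 at 1.75 Å at the transition state. The forecast of 1.95 Å for N5-C2 came out 0.20 Å too long.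

Now C7-N8. Here I read C7-N8 at 1.38 Å at the product end of the path. This structure has C7-N8 at 1.74 Å at the transition state. For this bond, the forecast of 2.05 Å for C7-N8 came out 0.31 Å too long.

The bond that breaks is N5-C7. The path opens with N5-C7 at 1.38 Å at the reactant end of the path. I then read N5-C7 at 1.61 Å at the transition state. The transition state carries a single imaginary frequency of 550i cm-1. I ask what moves in that mode. N5-C2 makes up 32% of the stretching of the three forming and breaking bonds in the imaginary mode, C7-N8 makes up 45% of the stretching of the three forming and breaking bonds in the imaginary mode, and N5-C7 makes up 22% of the stretching of the three forming and breaking bonds in the imaginary mode.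

I need one definition now: bond orders are Wiberg bond orders in the IAO basis and charges are IAO charges, at B3LYP-D3(BJ)/def2-SVP. How far has each bond come? The three changing bonds show N5-C2 with a bond order of 0.61 at the transition state, C7-N8 with a bond order of 0.62 and N5-C7 with a bond order of 0.76. Partner A's double bond has C2-N8 with a bond order of 1.11. N5-C2 stands at 64% of its change in bond order, and C7-N8 stands at 53% of its change in bond order. N5-C7 stands at 34% of its change in bond order. I want one figure for the whole exchange. The three forming and breaking bonds have made 50% of their change in bond order on average. The blind forecast that the transition state would be central holds: the saddle point is central.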